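The forecaster had before it only the two drawn molecules, the list of bonds that change, and the method and medium; no energy, length or bond order of the calculation was available to it. The reaction is `[H]/[N:5]=[CH:1]\CC.[H]/N=[CH:3]/[NH2:8]>>CC[CH2:1][NH2:5].N=[C:3]=[NH:8]`. For naming, partner A is `[H]/N=[CH:3]/[NH2:8]`, which bears C3, H3, H8 and N8, and partner B is `[H]/[N:5]=[CH:1]\CC`, which bears C1 and N5. The drawings show that two hydrogens change hands. C3-H3 breaks and C1-H3 forms, which carries H3 from carbon to carbon. N8-H8 breaks and N5-H8 forms, which carries H8 from nitrogen to nitrogen. The six reacting atoms C1, N5, H8, N8, C3 and H3 close a ring at the transition state.

The forecaster reasoned that both hydrogens would move within this ring in one event and that no charges would need to build up. It reasoned that the whole cost should lie in stretching two sigma bonds while the new pi bond was expected to be only partly in place. The forecaster held that a transfer of hydrogen from carbon to carbon should be intrinsically costly, and it expected a high barrier above the complex on that ground. For the geometry, H3 was expected to lie roughly midway between C3 and C1 and slightly closer to its origin. The forecaster assumed a moderately favourable reaction energy and a nearly symmetric reorganisation of bonds, so it expected the transition state to be central on the path.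

The calculation locates a saddle point with a single imaginary frequency of 789i cm-1, and the path runs in one stage. Its geometry shows 1.50 Å for C1-H3 and 1.11 Å for N5-H8 and 1.26 Å for C3-H3 and 1.55 Å for N8-H8 at the transition state. For reference, H3 starts from a C3-H3 distance of 1.11 Å at the reactant end of the path and arrives at a C1-H3 distance of 1.11 Å at the product end of the path. How far each bond has changed can be read from bond orders; charges are IAO charges and bond orders are Wiberg bond orders in the IAO basis, at B3LYP-D3(BJ)/def2-SVP. For the hydrogen on nitrogen, N8-H8 has covered 70% of the way to its product bond order at the transition state, and N5-H8 has covered 67% of the way to its product bond order. For the hydrogen on carbon, C3-H3 has covered 37% of the way to its product bond order, and C1-H3 has covered 36% of the way to its product bond order. Over the whole set, the four forming and breaking bonds have made 52% of their change in bond order on average, and the calculation gives a synchronicity of 0.80 at the transition state.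

The question of height comes next, and a convention is needed for it: barriers are counted from the complex of the two partners; unless something else is named they are given in electronic energy, in the gas phase, at ωB97M-V/def2-TZVP//B3LYP-D3(BJ)/def2-SVP. The calculation gives a barrier of 52.0 kcal/mol in electronic energy above the complex of the two partners at ωB97M-V/def2-TZVP//B3LYP-D3(BJ)/def2-SVP in the gas phase. Across the step it gives a reaction energy of 4.6 kcal/mol in electronic energy between the minima at the two ends of the path at ωB97M-V/def2-TZVP//B3LYP-D3(BJ)/def2-SVP in the gas phase. A separate analysis, counted from the separated molecules, divides the climb between the partners: the 83.7 kcal/mol of electronic energy to distort partner A, the 10.3 kcal/mol of electronic energy to distort partner B and the electronic interaction energy of -60.8 kcal/mol between them add up to the barrier of 33.2 kcal/mol in electronic energy above the separated molecules at B3LYP-D3(BJ)/def2-SVP in the gas phase.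

The guesses can now be taken one at a time. On the height: the blind forecast of 37.0 kcal/mol for the barrier in electronic energy above the complex of the two partners at ωB97M-V/def2-TZVP//B3LYP-D3(BJ)/def2-SVP in the gas phase came out 15.0 kcal/mol too low. On the forming bond to H3: the blind forecast of 1.45 Å for C1-H3 at the transition state came out 0.05 Å too short, which counts as a hit. On the breaking bond to H3: the forecast of 1.36 Å for C3-H3 came out 0.10 Å too long, which counts as a hit. On the place of the saddle point along the path: the blind forecast that the transition state would be central holds: the transition state is central.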